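`Fc1ccc([N:6]=[N+:3]=[N-:5])cc1.Fc1cc(F)cc([C:9]#[N:2])c1`

Let us begin with what has to be made: two new bonds, N6-C9 and N5-N2, and as drawn none has to be broken. This is the reaction we have on the board: `Fc1ccc([N:6]=[N+:3]=[N-:5])cc1.Fc1cc(F)cc([C:9]#[N:2])c1>>Fc1ccc(-[n:6]2[n:3][n:5][n:2][c:9]2-c2cc(F)cc(F)c2)cc1`.

We read the left-hand partner atom by atom. N6 is the azide nitrogen bonded to a benzene ring, and that ring carries a fluorine opposite N6. N3 is the middle nitrogen of the chain, with a formal positive charge, and N5 is the terminal nitrogen, with a formal negative charge. In the other partner, C9 is the carbon of the cyano group and N2 its nitrogen, with a triple bond drawn between them. That group stands on a benzene ring with two fluorines, both meta to it.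

On the right of the arrow both benzene rings are still there, now joined through a new ring. That new ring has five members, four nitrogens and one carbon. Going round it we meet N6, N3, N5, N2 and C9, and then N6 again. N6 keeps its benzene ring, and C9 keeps the other one. The product as drawn carries no formal charges.

The step drawn here, read from left to right, is a 1,3-dipolar cycloaddition of an organic azide to a cyano group.

Let us fix our terms for the walk along the path. For what comes, the level is B3LYP-D3(BJ)/def2-SVP in the gas phase, the energies are given in electronic energy and a barrier is counted from the complex of the two partners, unless something else is named. Also, by bond order is meant the Wiberg bond order in the IAO basis. Along the path the bonds change in one stage.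

We keep our eyes on two pairs of atoms, N6 with C9 and N5 with N2. How far apart do these pairs stand at a point on the way to the top? 25% into the stretch of the path in which the bonds change, the electronic energy at B3LYP-D3(BJ)/def2-SVP in the gas phase stands at 26.5 kcal/mol above the complex of the two partners; N6-C9 is 2.14 Å long (bond order 0.20), N5-N2 is 2.21 Å long (0.19).

Where does the transition state lie? The transition state comes at 43% of the stretch of the path in which the bonds change.

How high is it? The calculation finds a barrier of 30.2 kcal/mol above the complex of the two partners, in electronic energy at B3LYP-D3(BJ)/def2-SVP in the gas phase. Beside that stands a barrier of 33.0 kcal/mol above the complex of the two partners, in electronic energy at ωB97M-V/def2-TZVP//B3LYP-D3(BJ)/def2-SVP in the gas phase.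

Is this transition state early or late? At the transition state the two forming bonds stand, on average, at 31% of their change in bond order; under 40% counts as early and over 60% as late, so it is early; the per cent of the stretch measures something else, the place on the way.

Beyond the top we look again at the same pairs, N6 with C9 and N5 with N2. 74% into the stretch of the path in which the bonds change, the electronic energy at B3LYP-D3(BJ)/def2-SVP in the gas phase stands at 13.2 kcal/mol above the complex of the two partners; N6-C9 is 1.58 Å long (bond order 0.90), N5-N2 is 1.72 Å long (0.86).

From the point at 74% of that stretch the energy has 32.9 kcal/mol yet to fall to the minimum at the product end of the path. The calculation gives a reaction energy that comes to -19.7 kcal/mol between the minima at the two ends of the path, in electronic energy at B3LYP-D3(BJ)/def2-SVP in the gas phase.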